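`[CH2:1]=[S+:4][O-:3].C/[CH:2]=[CH:6]\CO`

Let's start with what stays the same in both reactions. The dipole is `[CH2:1]=[S+:4][O-:3]` each time: a methylene carbon C1 double-bonded to S4, which carries the formal positive charge, and O3 on S4, with the formal negative charge. The alkene has its carbons C2 and C6, and C2 bears a methyl group each time.

Here are the two reactions, with the reacting atoms labelled: `[CH2:1]=[S+:4][O-:3].C/[CH:2]=[CH:6]\CO>>C[C@H:2]1[CH2:1][S:4][O:3][C@H:6]1CO` and `[CH2:1]=[S+:4][O-:3].C/[CH:2]=[CH:6]\c1cc(F)cc(F)c1>>C[C@@H:2]1[CH2:1][S:4][O:3][C@@H:6]1c1cc(F)cc(F)c1`. What must happen to the bonds? Two bonds form, C1-C2 and O3-C6. Count the atoms of the new ring around from C1: C2, C6, O3, S4, and back to C1. That makes a ring of five atoms. C1-S4 drops to a single bond, and so does C2-C6.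

Now, what differs? One group, the one on C6: hydroxymethyl in one member, 3,5-difluorophenyl in the other. Where does it sit relative to the reacting atoms? Directly on one of them, as C6 is the alkene carbon that gains a bond to O3.

That leaves you with some open questions. What happens to the barrier? Does the swap show up at the bond forming on C6? Does it reach C1-C2 at the other end of the alkene? And where does each reaction end?

You need one convention for the energies: unless the sentence names something else, read every energy as electronic energy at ωB97M-V/def2-TZVP on geometries from B3LYP-D3(BJ)/def2-SVP in the gas phase and every barrier as measured from the separated molecules. What does the swap at C6 do to the barrier? The calculation finds that from the hydroxymethyl member to the 3,5-difluorophenyl member the barrier in electronic energy above the separated molecules at ωB97M-V/def2-TZVP//B3LYP-D3(BJ)/def2-SVP in the gas phase goes up by 6.4 kcal/mol, from 13.4 kcal/mol to 19.8 kcal/mol.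

Now look inside each transition state, and note that bond orders are Wiberg bond orders in the IAO basis, at B3LYP-D3(BJ)/def2-SVP. The group stands on C6. The bond to ask about now is O3-C6, and then C1-C2. How do these two bonds compare in the member with hydroxymethyl? Here, at the transition state of the hydroxymethyl member, O3-C6 is less advanced than C1-C2. And with the 3,5-difluorophenyl group on C6? Here, at the transition state of the 3,5-difluorophenyl member, O3-C6 is less advanced than C1-C2. Now set the two structures side by side, bond by bond: the two members are about the same in the C1-C2 distance, the O3-C6 distance, the share of its change in bond order that C1-C2 has made and the share of its change in bond order that O3-C6 has made, all at the transition state. Where on the path do these saddle points lie? In the calculation, the transition state is early in both members.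

Where does each reaction end, once the ring has closed? As computed, the reaction energy in electronic energy between the separate, relaxed molecules of the two sides at ωB97M-V/def2-TZVP//B3LYP-D3(BJ)/def2-SVP in the gas phase for the hydroxymethyl member, -41.1 kcal/mol, is lower than that for the 3,5-difluorophenyl member, -36.6 kcal/mol. Now you can see the effect on a second pair of barriers, and in the calculation the barrier in electronic energy above the separated molecules at B3LYP-D3(BJ)/def2-SVP in the gas phase for the hydroxymethyl member, 1.7 kcal/mol, is lower than that for the 3,5-difluorophenyl member, 8.2 kcal/mol.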